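The task in `C/[N:6]=[C:7](\C)[O:9][c:4]1cccc(Cl)c1>>C[N:6]([C:7](C)=[O:9])[c:4]1cccc(Cl)c1` is to make C4-N6 and to break C4-O9. The step drawn here, read from left to right, is a Chapman rearrangement.

The reactant `C/[N:6]=[C:7](\C)[O:9][c:4]1cccc(Cl)c1` is an aryl imidate. Its carbon C7 carries a methyl group, a double bond to N6 and a single bond to O9. N6 has one further substituent, also a methyl group, and as drawn this group and the methyl group on C7 lie on the same side of the double bond between C7 and N6. O9 is the bridge between C7 and the benzene ring, which it joins at C4. That six-membered ring holds one chlorine atom, meta to C4, and four ring hydrogens. The chlorine atom and the bonds within the ring take no part in the changes as drawn. Reactant and product are isomers, neutral as drawn, with one molecule on each side of the arrow.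

Four bonds change between the two drawings, and all four lie among the atoms C4, N6, C7 and O9. C4-N6 forms. C4-O9 breaks. O9-C7 rises to a double bond. C7-N6 drops to a single bond. The methyl groups on C7 and N6 stay on those atoms.

The product `C[C:7](=[O:9])[N:6](C)[c:4]1cccc(Cl)c1` is a tertiary amide. New in it are the bond from the ring to N6, which leaves N6 with three carbon substituents, and a carbonyl group at C7, in which O9 is bonded to C7 alone.

In this class one molecule passes through the saddle point; level, geometries and harmonic frequencies: B3LYP-D3(BJ)/def2-SVP; an ideal gas, 298.15 K, 1 atm; barriers count from the reactant at its lowest located minimum. A Gibbs free energy of activation adds to the electronic barrier the changes in zero-point energy, thermal enthalpy and, times minus the temperature, entropy. 39.7 kcal/mol in electronic energy, 39.0 kcal/mol in free energy: a correction of -0.7 kcal/mol. 127 reactions counted for the class: a median correction of -1.0 kcal/mol, four in five between -1.7 kcal/mol and -0.5 kcal/mol; here it lies inside that range. Taking 1.0 kcal/mol off the electronic barrier of each of these reactions gave the one in free energy to within 0.7 kcal/mol in at least four cases in five: the margin to keep. 39.7 kcal/mol less 1.0 kcal/mol leaves 38.7 kcal/mol; computed: 39.0 kcal/mol; the gap, 0.3 kcal/mol, lies inside the margin.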